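Between the two sides of `C[C:3](=O)[NH:5][CH:2]=[CH2:4]>>[H]/[N:5]=[CH:2]/[CH2:4][C:3](C)=O`, C3-C4 has to be made and N5-C3 has to be broken. Sorted by what happens to the bonds, this step stands with steps that start from one molecule, from two public data sets, recomputed at one level, in which likewise a carbon-carbon bond forms, a carbon-nitrogen bond breaks, a carbon-nitrogen single bond becomes a double bond and a carbon-carbon double bond becomes a single bond. Of a structure only the changing bonds, and which of them have an atom in common, decide on membership; 10 non-hydrogen atoms is the largest member's size.

What is the starting molecule? It is a secondary amide of acetic acid with a vinyl group on its nitrogen. C3 is the carbonyl carbon and bears the oxygen and a methyl group. N5 bears one hydrogen and is bonded to C3 and to C2. C2 bears one hydrogen and is joined by a double bond to C4, the methylene end of the vinyl group.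

Which bonds change, and between which atoms? C3-C4 forms and joins the carbonyl carbon to the methylene end. N5-C3 breaks and parts the nitrogen from the carbonyl carbon. In the same step N5-C2 rises to a double bond and C2-C4 drops to a single bond.

What is new in the product? It is a ketone and an imine in one molecule. C3 now bears C4 beside its oxygen and methyl group, and N5 now bears its hydrogen and a double bond to C2.

How many atoms make up the ring at the saddle point? There C3, N5, C2 and C4 form a ring of four atoms.

In this class one molecule passes through the saddle point; its barriers here are measured from the minimum at the reactant end of the path, at B3LYP-D3(BJ)/def2-SVP, gas phase, on that level's own geometries and harmonic frequencies. A barrier with zero-point energy is the electronic barrier plus the change in the energy that vibrations retain at absolute zero.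

This step has an electronic barrier of 57.5 kcal/mol; with zero-point energy it stands at 54.9 kcal/mol: a correction of -2.6 kcal/mol. 194 of this class's steps give a median correction of -2.3 kcal/mol; their middle four fifths span -3.1 kcal/mol to -1.6 kcal/mol; the step told here lies inside that range.

With 2.3 kcal/mol taken off, the electronic barrier met the barrier with zero-point energy within 0.8 kcal/mol in at least four of five counted steps; the same serves for a further step of the class. Checked on this step itself: 55.2 kcal/mol from the rule, 54.9 kcal/mol from the calculation, a distance of 0.3 kcal/mol, inside the margin.

How often such an estimate holds was counted on some computed cases of the class; for further cases it may hold less often.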